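Stand with me at the reactant end of the path, with every bond still as drawn on the left of this scheme: `Br[C:8]#[N+:5][O-:7].CC(C)[C:3](C)=[CH2:2]>>CC(C)[C@@:3]1(C)[C:8](Br)=[N:5][O:7][CH2:2]1`. As drawn, from left to right, this step is a 1,3-dipolar cycloaddition of a nitrile oxide to an alkene.

Take the two molecules in turn, and keep the labels in mind, because you will need them all the way through. You have `Br[C:8]#[N+:5][O-:7]`: a chain of three heavy atoms, C8, N5 and O7, with bromine on C8. C8 and N5 are joined by a triple bond, N5 carries the formal positive charge and O7 the formal negative one. Then you have `CC(C)[C:3](C)=[CH2:2]`. Its double bond runs from C2, a methylene end, to C3, and C3 bears a methyl group and an isopropyl group.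

Now compare the two sides of the arrow. Two bonds form: C8-C3 and O7-C2. C3-C2 drops to a single bond. C8-N5 is drawn triple on the left and double on the right. Bromine stays on C8, and O7 stays joined to N5. Count round the new ring in `CC(C)[C@:3]1(C)[CH2:2][O:7][N:5]=[C:8]1Br`: C3, C8, N5, O7, C2, five atoms in all. In that ring C2 sits between C3 and O7, and C8 sits between C3 and N5. C3 now has four carbon neighbours: the methyl group, the isopropyl group, C8 and C2.

Now for the path itself, and two conventions. Unless something else is named, an energy here is an electronic energy at B3LYP-D3(BJ)/def2-SVP in the gas phase and a barrier is counted from the complex of the two partners. Likewise, the charges are IAO charges and the bond orders are of Wiberg's kind, in the IAO basis.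

Keep your eye on the pair C8 and C3 and on the pair O7 and C2. The point at 3% of the stretch of the path in which the bonds change has an electronic energy at B3LYP-D3(BJ)/def2-SVP in the gas phase of 8.1 kcal/mol above the complex of the two partners, with 2.61 Å for C8-C3 (bond order 0.06), 2.60 Å for O7-C2 (0.06).

Where does the transition state lie? 30% of the stretch of the path in which the bonds change lies before the transition state. And how high is it? The calculation finds a barrier that comes to 12.1 kcal/mol above the complex of the two partners, in electronic energy at B3LYP-D3(BJ)/def2-SVP in the gas phase. Beside that figure stands a barrier that comes to 15.6 kcal/mol above the complex of the two partners, in electronic energy at ωB97M-V/def2-TZVP//B3LYP-D3(BJ)/def2-SVP in the gas phase. At the transition state the reacting atoms C8, N5, O7, C2 and C3 form a ring of five atoms.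

How far have the bond changes come at that point? Judged by how far the bond changes have come at the transition state, 24% on average (under 40% early, over 60% late), the transition state is early; the per cent of the stretch says where it lies on the way, which is another measure. Along the path the bonds change in one stage.

Now return to C8-C3 and O7-C2. The point at 76% of the stretch of the path in which the bonds change has an electronic energy at B3LYP-D3(BJ)/def2-SVP in the gas phase of 12.2 kcal/mol below the complex of the two partners, with 1.77 Å for C8-C3 (bond order 0.81), 1.89 Å for O7-C2 (0.71). At 76% of that stretch the path is not yet at its end: the energy there lies 32.6 kcal/mol above the minimum at the product end of the path. For the path as a whole, the calculation gives a reaction energy of -44.8 kcal/mol between the minima at the two ends of the path, in electronic energy at B3LYP-D3(BJ)/def2-SVP in the gas phase. This step's reaction energy is better taken from ωB97M-V/def2-TZVP, which on the same geometries gives -53.8 kcal/mol.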